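The trimethylsilyl member: `C[Si](C)(C)[N:8]=[N+:1]=[N-:2].C/[CH:4]=[CH:6]/C>>C[Si](C)(C)[N:8]1[N:1]=[N:2][C@H:6](C)[C@H:4]1C`. The 4-(trifluoromethyl)phenyl member: `FC(F)(F)c1ccc([N:8]=[N+:1]=[N-:2])cc1.C/[CH:4]=[CH:6]/C>>C[C@H:4]1[N:8](c2ccc(C(F)(F)F)cc2)[N:1]=[N:2][C@@H:6]1C`. The two reactions drawn here belong to one class: read from left to right, each is a 1,3-dipolar cycloaddition of an azide to an alkene.

Same in both: the alkene partner, a four-carbon chain with a trans double bond between C4 and C6 and one methyl group on each of those two carbons. Same as well: the azide chain of three nitrogens, N8, N1 and N2 in a row, with the formal plus charge on N1 and the formal minus charge on the terminal atom N2. Two bonds form in both members: N8-C4 and N2-C6. No atom pair comes apart completely. N8-N1 drops to a single bond, and C4-C6 drops to a single bond. N1-N2 is drawn double on both sides of the arrow.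

The one changed group sits directly on N8, an atom that gains a bond. In the trimethylsilyl member, N8 carries a silicon atom with three methyl groups. In the 4-(trifluoromethyl)phenyl member, N8 carries a benzene ring through one ring carbon, and the trifluoromethyl group stands para to that carbon. Each product is a five-membered ring of N8, N1, N2, C6 and C4: three nitrogens in a row and two neighbouring carbons. Each of those carbons still bears its methyl group, and N8 still bears its group.

The two barriers have the same kind of zero: the separated molecules; gaps of 1.0 kcal/mol or less are left uncalled; all barriers here are electronic energies in the gas phase; one set of geometries, from B3LYP-D3(BJ)/def2-SVP, serves both levels.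

The barriers at M06-2X/def2-TZVP are 26.3 kcal/mol for the trimethylsilyl member and 21.9 kcal/mol for the 4-(trifluoromethyl)phenyl member: the two lie 4.4 kcal/mol apart, and the 4-(trifluoromethyl)phenyl member has the lower barrier.

For the trimethylsilyl member the barrier at ωB97M-V/def2-TZVP is 23.7 kcal/mol, for the 4-(trifluoromethyl)phenyl member it is 19.3 kcal/mol; between the two lies a gap of 4.4 kcal/mol, the 4-(trifluoromethyl)phenyl member being the lower.

From M06-2X/def2-TZVP to ωB97M-V/def2-TZVP the trimethylsilyl member's barrier moves by -2.6 kcal/mol and the 4-(trifluoromethyl)phenyl member's by -2.6 kcal/mol; the gap, the 4-(trifluoromethyl)phenyl member's barrier less the trimethylsilyl member's, stays at -4.4 kcal/mol: unchanged to the tenth.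

For the 490 pairs counted in this class, which 505 reactions make up, the sizes of the moves have these medians: 2.3 kcal/mol for a barrier, 0.2 kcal/mol for a gap; for eight of ten gaps the move is 0.4 kcal/mol or less; where the gap is called at M06-2X/def2-TZVP, in 271 pairs, the order holds at ωB97M-V/def2-TZVP in 256, turns in none and is too close to call in 15; this pair is one of those counted.

As for a further pair of this class, the gap at ωB97M-V/def2-TZVP is estimated as the gap at M06-2X/def2-TZVP, plus or minus 0.4 kcal/mol in eight cases of ten; a barrier by itself moves by 2.3 kcal/mol in the median, at least twice as far as a gap (0.2 kcal/mol); none of these numbers says how accurate either level is.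

Here the gap moves by 0.0 kcal/mol, which is within the allowance of 0.4 kcal/mol; and the order stands: the lower barrier is the 4-(trifluoromethyl)phenyl member's at M06-2X/def2-TZVP and at ωB97M-V/def2-TZVP.

How often such an estimate holds was counted on some computed cases of the class; for further cases it may hold less often.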